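How high is the barrier when a radical centre on a benzene ring meets the terminal alkene carbon of the allyl group on the neighbouring oxygen? The step as drawn is `O=[N+]([O-])c1cc(-c2nc(-c3ccc(C(F)(F)F)[n+]([O-])c3)no2)[c:5]c(OC[CH:1]=[CH2:7])c1O>>O=[N+]([O-])c1cc(-c2nc(-c3ccc(C(F)(F)F)[n+]([O-])c3)no2)[c:5]2c(c1O)OC[CH:1][CH2:7]2`. The drawing shows a six-membered ring closure by an aryl radical on an allyl group.

In the reactant, C5 is a ring carbon that carries the unpaired electron and no hydrogen. One ring neighbour of C5 bears the five-membered heterocycle, which links onward to a second six-membered ring with a trifluoromethyl group. The other ring neighbour bears the oxygen of the allyl group; beyond that oxygen come a methylene carbon, then C1, then the terminal C7. The hydroxyl and nitro groups occupy two further ring positions.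

C7-C5 forms as the one new bond, and C7-C1 falls to a single bond. In the product the unpaired electron sits on C1. That product holds a new six-membered ring fused to the benzene ring.

The drawing leaves two questions open. How close are C7 and C5 in the transition structure? And how much has C7-C1 lengthened there? The allyl group begins with a C7-C1 separation of 1.32 Å at the path's start. Next comes a C7-C5 distance of 2.34 Å at the saddle point, beside C7-C1 of length 1.34 Å at the transition state. The new ring has a C7-C5 separation of 1.51 Å at the path's product end, alongside a C7-C1 distance of 1.48 Å at the path's end.

For the energies that come next, the scale is gas-phase free energy (298 K, 1 atm, low modes after Grimme), from the path's first minimum. Geometries and energies were produced by OrbMol v2, which is a neural network potential. How high, then, is the climb? The ring closure has a barrier of 4.7 kcal/mol. And where does the step finish? The calculation puts it at a -36.9 kcal/mol reaction energy from the first minimum to the last. A single initial conformer underlies the barrier. The potential was trained to match ωB97M-V/def2-TZVPD.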